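Methyl member: `C=CC[N+:5](=[CH2:8])[O-:9].C[C:3]#[CH:6]>>C=CC[N:5]1[CH2:8][C:3](C)=[CH:6][O:9]1`

Chloro member: `C=CC[N+:5](=[CH2:8])[O-:9].Cl[C:3]#[CH:6]>>C=CC[N:5]1[CH2:8][C:3](Cl)=[CH:6][O:9]1`

The two reactions shown share their class: either one, taken from left to right as drawn, is a 1,3-dipolar cycloaddition of a nitrone to an alkyne.

Common to both: the nitrone on the left-hand side, with N5 double-bonded to C8 and single-bonded to O9, a formal plus on N5 and a formal minus on O9. Beside it stands an alkyne, C3 triple-bonded to C6, with a hydrogen on C6. The right-hand side of each is one molecule holding a five-membered ring, running N5, C8, C3, C6, O9 and back to N5, with the formal charges gone. New on the right: C8-C3 forms and O9-C6 forms. C8-N5 drops to a single bond, and C3-C6 drops from triple to double. The one change between the two members is the group on C3: a methyl group in the methyl member, a chlorine atom in the chloro member. It sits directly on C3, an atom whose bonds change: on the left on the alkyne carbon, on the right on the ring carbon between C8 and C6.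

The same structures, those optimised at B3LYP-D3(BJ)/def2-SVP, are used at both levels; two reaction energies within 1.0 kcal/mol of each other are too close to call; otherwise the more negative one is named as the lower; both reaction energies are defined alike: the difference between the separate, relaxed molecules of the two sides, with the left-hand side subtracted; gas phase and electronic energy are common to the four reaction energies.

At M06-2X/def2-TZVP the reaction energy of the methyl member is -46.9 kcal/mol and that of the chloro member -53.4 kcal/mol: a difference of 6.5 kcal/mol, and the chloro member lies lower.

At ωB97M-V/def2-TZVP the methyl member shows a reaction energy of -48.8 kcal/mol, the chloro member one of -56.0 kcal/mol: a difference of 7.2 kcal/mol, and the chloro member lies lower.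

On paper, the chloro member's reaction forwards and the methyl member's backwards add up to an exchange, whose energy is the chloro member's reaction energy less the methyl member's.

As the level changes, the methyl member's reaction energy shifts by -1.9 kcal/mol, the chloro member's by -2.6 kcal/mol; the difference was -6.5 kcal/mol and becomes -7.2 kcal/mol: a change of 0.7 kcal/mol.

Within the class (293 counted pairs from 297 reactions), a pair's difference changes by a median of 0.3 kcal/mol, against 2.7 kcal/mol for a reaction energy alone, both as sizes; in eight pairs out of ten the change is 0.6 kcal/mol or less; for the 196 pairs that can be ranked at M06-2X/def2-TZVP, the ranking at ωB97M-V/def2-TZVP is the same in 183, reversed in none and too close to call in 13; that count includes this pair.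

If a further pair from the class is to be judged, the difference at M06-2X/def2-TZVP is kept as the estimate at ωB97M-V/def2-TZVP, with 0.6 kcal/mol either way covering eight cases out of ten; the lower member stays the lower in 183 of 196 pairs that can be ranked; one reaction energy alone shifts by 2.7 kcal/mol in the median, at least double the 0.3 kcal/mol of a difference; what is measured is the change of level, not the error of either level.

The rule, applied to this pair, misses by 0.7 kcal/mol, outside the 0.6 kcal/mol allowed; at M06-2X/def2-TZVP as at ωB97M-V/def2-TZVP, the lower reaction energy belongs to the chloro member.

How often such an estimate holds was counted on some computed cases of the class; for further cases it may hold less often.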